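`Br/[CH:2]=[CH:3]/[CH:1]=[CH2:5].O=C(C(F)(F)F)[C:7]1=[CH:6]CCC1`

Bonds to make in this step: C5-C7 and C2-C6, as drawn here: `Br/[CH:2]=[CH:3]/[CH:1]=[CH2:5].O=C(C(F)(F)F)[C:7]1=[CH:6]CCC1>>O=C(C(F)(F)F)[C@:7]12CCC[C@H:6]1[C@H:2](Br)[CH:3]=[CH:1][CH2:5]2`. Note to self: read the drawing atom by atom. No bond breaks outright. C7-C6 drops to a single bond. C5-C1 drops to a single bond, and so does C3-C2, while C1-C3 rises to a double bond. On the open chain, C2 carries the bromine and C5 is the methylene end. On the other partner, C7 carries the carbonyl group with its trifluoromethyl group, and C6 is its neighbour in the five-membered ring. In the product, C7, C5, C1, C3, C2 and C6 make a new six-membered ring, fused to the five-membered ring through C7-C6. C2, C6 and C7 are stereocentres in the drawn product.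

Open questions: how high is the saddle point between these two ends? How does the number move from one kind of energy to the next? And where does the step end up?

As drawn, from left to right, this step is a Diels-Alder reaction. The group on the reacting carbon of the ring sits under the diene's two inner atoms, and the ring that holds the reacting double bond points away from them.

Now the height, and a reminder that every number from here on belongs to one saddle point. Here the level is ωB97M-V/def2-TZVP//B3LYP-D3(BJ)/def2-SVP in the gas phase, energies are told in electronic energy and a barrier is measured from the separated molecules, save where something else is named. The starting number for the saddle point is a barrier of 16.5 kcal/mol at ωB97M-V/def2-TZVP//B3LYP-D3(BJ)/def2-SVP in the gas phase, in electronic energy, above the separated molecules. Zero-point energy is the first term to bring in, and the calculation then has a barrier of 18.4 kcal/mol at ωB97M-V/def2-TZVP//B3LYP-D3(BJ)/def2-SVP in the gas phase, in electronic energy with zero-point energy, above the separated molecules.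

The enthalpy of activation is the enthalpy of the saddle point minus that of the separated molecules, with zero-point and thermal terms included in each. This saddle point carries a barrier of 17.4 kcal/mol at ωB97M-V/def2-TZVP//B3LYP-D3(BJ)/def2-SVP in the gas phase, in enthalpy, above the separated molecules.

Free energy is the next kind, and the harmonic treatment gives a barrier of 33.1 kcal/mol at ωB97M-V/def2-TZVP//B3LYP-D3(BJ)/def2-SVP in the gas phase, in free energy (harmonic, 1 atm), above the separated molecules. With the low modes treated after Grimme, the entry is a barrier of 33.5 kcal/mol at ωB97M-V/def2-TZVP//B3LYP-D3(BJ)/def2-SVP in the gas phase, in free energy (low modes after Grimme, 1 atm), above the separated molecules.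

The standard state is the final item on my list. The low-mode entry for the new standard state is a barrier of 31.6 kcal/mol at ωB97M-V/def2-TZVP//B3LYP-D3(BJ)/def2-SVP in the gas phase, in free energy (low modes after Grimme, 1 M), above the separated molecules. Its harmonic partner is a barrier of 31.2 kcal/mol at ωB97M-V/def2-TZVP//B3LYP-D3(BJ)/def2-SVP in the gas phase, in free energy (harmonic, 1 M), above the separated molecules.

Where does the step lead?

The path ends with a -36.3 kcal/mol reaction energy at ωB97M-V/def2-TZVP//B3LYP-D3(BJ)/def2-SVP in the gas phase, in electronic energy, between the minima at the two ends of the path. The same minima show a -32.2 kcal/mol reaction energy at B3LYP-D3(BJ)/def2-SVP in the gas phase, in electronic energy, between the minima at the two ends of the path.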